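How far along its path does the saddle point of this azide step lie, and where does that stand among steps of its class?

Let us begin at the reactant end of the path, where each partner is still an intact molecule and nothing has started to change. The step as drawn is `N#CC[N:7]=[N+:6]=[N-:1].O=C(C(F)(F)F)[CH:2]=[CH2:3]>>N#CC[N:7]1[N:6]=[N:1][C@H:2](C(=O)C(F)(F)F)[CH2:3]1`. The step drawn here, read from left to right, is a 1,3-dipolar cycloaddition of an azide to an alkene.

Take the azide. Its chain of three nitrogens runs N7, N6, N1. N7 carries the only substituent, a methylene carbon that in turn holds a cyano group. N6, in the middle of the chain, bears a formal positive charge, and N1, at the open end, bears a formal negative charge. As drawn, a double bond joins N7 to N6 and another joins N6 to N1.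

Now the alkene. C3 is its methylene end, with two hydrogens and no other group. C2 is the other alkene carbon: it holds one hydrogen and the carbonyl carbon of a ketone, and that carbonyl carbon holds a trifluoromethyl group. The ketone group therefore sits directly on a reacting atom, while the cyano group sits one carbon away from N7.

Next, see which atoms meet. Two bonds form between the partners: N7-C3 and N1-C2. The substituted nitrogen thus joins the methylene end of the alkene, and the open end of the azide joins the carbon that holds the ketone. No bond breaks outright. N7-N6 drops to a single bond, and C3-C2 drops to a single bond. N6-N1 is drawn as a double bond on both sides of the arrow. The product as drawn carries no formal charges.

A ring closes through N7, N6, N1, C2 and C3. In the product, N7 holds the methylene carbon with its cyano group, C3 is a ring methylene between N7 and C2, and C2 stands between C3 and N1 with its hydrogen and its ketone group. C2 is a stereocentre as drawn. At the saddle point the reacting atoms form a ring of five atoms, and the ketone's carbonyl group lies s-cis to the reacting C3-C2 double bond.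

A bond's progress is the share made of its change in Wiberg bond order from end to end of the path; the energies, electronic, in the gas phase, at B3LYP-D3(BJ)/def2-SVP, count from the complex of the two partners. The step has a barrier of 14.3 kcal/mol and a reaction energy of -20.2 kcal/mol. At the saddle point N7-C3 measures 2.03 Å (bond order 0.40) and N1-C2 measures 2.32 Å (bond order 0.27). 34%: so far, on the mean, the two forming bonds have come at the saddle point; over 434 steps of the class, computed alike, the median is 35%, and the middle eight tenths run from 26% to 39%: this step lies inside that span. These steps split at their median reaction energy, -21.0 kcal/mol: the more downhill half has its saddle points at a median of 34%, the other half at 37%: in this class the bonds have come less far at the saddle points of the more downhill steps; this step is of the less downhill half. Three classes computed alike, in the order of their median reaction energies, each with that median and with the median of how far the bonds have come at its saddle points: 258 steps of the kind a 1,3-dipolar cycloaddition of an azomethine ylide to an alkene: -43.0 kcal/mol, 27%; this step's own class, 434 steps: -21.0 kcal/mol, 35%; 632 steps of the kind an electrocyclic ring opening of a cyclobutenone to a vinylketene: -1.5 kcal/mol, 59%. Eight of ten or more of the steps of this step's class keep within 9 points of its median; allow for as much on a next step of the class; less far the more downhill that next step is.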